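`C[C:3]1=[CH:7]C[CH:4]=[CH:9]1.FC[CH:2]=[O:1]`

What changes in this cycloaddition when the methyl group on C3 of the ring is replaced by a chloro group?

Start with what the drawing shows, since that is where the answer begins. The methyl member is `C[C:3]1=[CH:7]C[CH:4]=[CH:9]1.FC[CH:2]=[O:1]>>C[C:3]1=[CH:9][C@H:4]2C[C@@H:7]1[O:1][C@H:2]2CF`. Its ring is `C[C:3]1=[CH:7]C[CH:4]=[CH:9]1`, with the methyl group on C3. The chloro member has the ring `Cl[C:3]1=[CH:7]C[CH:4]=[CH:9]1`, with the chloro group on that same atom. The partner in both members is the aldehyde `FC[CH:2]=[O:1]`, which carries fluorine on the carbon next to C2. Now find the reacting atoms. In each member C4-C2 and C7-O1 form, so two new bonds close the bicyclic product. C2-O1, C3-C7 and C4-C9 drop to single bonds, and C9-C3 rises to a double bond. C3 itself gains no new bond to the aldehyde. The group that we changed therefore stands next to a reacting atom, C7, and never on one.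

What could you say before any calculation? The forecaster reasoned that the aldehyde was the electron-poor partner. It reasoned that the ring would donate electron density into the carbonyl. The forecaster pictured positive charge building on the ring as the bonds formed. It reasoned that a group on C3 could act on that charge mainly by induction. A methyl group should ease the donation, while a chloro group should pull density out of the ring. The forecaster thought that the lone pairs of chlorine could offset this only in part. The forecaster concluded that the methyl member would have the lower barrier, and it guessed a size for the gap.

The setting, unless another is named: electronic energy, ωB97M-V/def2-TZVP//B3LYP-D3(BJ)/def2-SVP, the gas phase, with a barrier measured from the separated molecules. On the order of the two members, the blind forecast that the methyl member would have the lower barrier holds: the barrier in electronic energy above the separated molecules at ωB97M-V/def2-TZVP//B3LYP-D3(BJ)/def2-SVP in the gas phase for the chloro member, 17.9 kcal/mol, is higher than that for the methyl member, 16.8 kcal/mol. The blind forecast of 2.0 kcal/mol for the gap by which the methyl member would lie below the other, both barriers taken in electronic energy above the separated molecules at ωB97M-V/def2-TZVP//B3LYP-D3(BJ)/def2-SVP in the gas phase, came out 0.9 kcal/mol too large, which counts as a hit. Put as one plain figure, the barrier in electronic energy above the separated molecules at ωB97M-V/def2-TZVP//B3LYP-D3(BJ)/def2-SVP in the gas phase of the chloro member lies 1.1 kcal/mol above that of the methyl member.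

Now take each transition state in turn and compare the bonds one at a time. The group stands on C3, the neighbour of C7. The bond to ask about next is C7-O1. Here C7-O1 at the transition state of the methyl member, 2.12 Å, is longer than that bond at the transition state of the chloro member, 2.08 Å. Then set both forming bonds of each member side by side. The methyl member shows 1.96 Å for C4-C2 and 2.12 Å for C7-O1 at the transition state of the methyl member, and the chloro member shows 1.96 Å for C4-C2 and 2.08 Å for C7-O1 at the transition state of the chloro member.

To go beyond distances, we need a measure of how far each bond has changed. By bond order is meant the Wiberg bond order in the IAO basis, at B3LYP-D3(BJ)/def2-SVP. On that measure, the two members are about the same in the C4-C2 distance, the mean share of their change in bond order that the two forming bonds have made and the synchronicity, all at the transition state. As for its place along the path, the transition state is central in both members.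

Next, look at where the step ends. At the product side, the reaction energy in electronic energy between the separate, relaxed molecules of the two sides at ωB97M-V/def2-TZVP//B3LYP-D3(BJ)/def2-SVP in the gas phase for the methyl member, -15.6 kcal/mol, and that for the chloro member, -14.8 kcal/mol, are about the same. Finally, return to the barriers: the barrier in electronic energy above the separated molecules at B3LYP-D3(BJ)/def2-SVP in the gas phase for the methyl member, 12.4 kcal/mol, is lower than that for the chloro member, 13.6 kcal/mol.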